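What happens when an azide carrying a pentafluorophenyl ring meets an alkene carrying a nitro group, and how high is the barrier?

The ring of atoms in which the bonds change has five members at the saddle point, and the reaction as drawn names them by their labels: `Fc1c(F)c(F)c([N:9]=[N+:4]=[N-:3])c(F)c1F.C[C:5]([N+](=O)[O-])=[CH2:1]>>C[C@@:5]1([N+](=O)[O-])[N:9](c2c(F)c(F)c(F)c(F)c2F)[N:4]=[N:3][CH2:1]1`. The step drawn here, read from left to right, is a 1,3-dipolar cycloaddition of an azide to an alkene.

Take the azide on its own, `[N-:3]=[N+:4]=[N:9]c1c(F)c(F)c(F)c(F)c1F`. Its six-membered carbon ring carries five fluorine atoms, and the sixth ring carbon bears the azide chain through N9. N4 stands in the middle of that chain with a formal positive charge, and N3 stands at its end with a formal negative charge. Both N9-N4 and N3-N4 are drawn as double bonds.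

The alkene is `[CH2:1]=[C:5](C)[N+](=O)[O-]`. Its double bond joins C5 and C1. C1 is a methylene end with two hydrogens. C5 carries a methyl group and a nitro group, and the nitro group is bound through its nitrogen atom.

Two bonds form. N9-C5 joins the nitrogen that bears the aryl ring to the substituted alkene carbon, and N3-C1 joins the terminal nitrogen to the methylene end. C5-C1 drops to a single bond, and N9-N4 drops to a single bond too.

The product, `C[C@:5]1([N+](=O)[O-])[CH2:1][N:3]=[N:4][N:9]1c1c(F)c(F)c(F)c(F)c1F`, holds a new ring of five atoms, three nitrogens and two carbons. In that ring N9 bears the pentafluorophenyl group, C5 bears the methyl and nitro groups, C1 bears two hydrogens, and N3-N4 stands as a double bond with no formal charge on either atom.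

Both barriers count from the separated molecules, at B3LYP-D3(BJ)/def2-SVP in the gas phase, with geometries and harmonic frequencies of that level; in this class two molecules meet at the saddle point. Added here is the change in zero-point energy, the energy that a molecule's vibrations keep even at absolute zero. In electronic energy 8.3 kcal/mol, with zero-point energy 9.6 kcal/mol: this reaction's correction comes to +1.3 kcal/mol. 470 reactions counted for the class: a median correction of +1.1 kcal/mol, four in five between +0.9 kcal/mol and +1.4 kcal/mol. Adding 1.1 kcal/mol to the electronic barrier of each of these reactions gave the one with zero-point energy to within 0.3 kcal/mol in at least four cases in five: the margin to keep. This reaction's own sum, 9.4 kcal/mol, misses the computed 9.6 kcal/mol by 0.2 kcal/mol: inside the margin.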